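`CO[C:9]([O:7][C@@H:4](C1CC1)[CH:2]=[CH2:5])=[CH2:6]>>CO[C:9](=[O:7])[CH2:6][CH2:5]/[CH:2]=[CH:4]/C1CC1`

`CO[C:9]([O:7][C@H:4](OC(F)(F)F)[CH:2]=[CH2:5])=[CH2:6]>>CO[C:9](=[O:7])[CH2:6][CH2:5]/[CH:2]=[CH:4]/OC(F)(F)F`

One class holds both reactions shown: taken from left to right as drawn, either one is a Claisen-type [3,3]-sigmatropic rearrangement of an allyl vinyl or allyl aryl ether, sulfide or amine.

The single change between the two structures lies on C4: the cyclopropyl member carries a cyclopropyl ring there, joined through a ring carbon, and the trifluoromethoxy member carries a trifluoromethoxy group, joined through its oxygen. On the left-hand side of each reaction stands one molecule, an ether: O7 links C4 to C9, C9 also bears a methoxy group and a double bond to the methylene end C6, and C4 also bears the vinyl unit of C2 and C5. On the right-hand side stands one molecule as well, a methyl ester with C9 as its carbonyl carbon. The bond changes are the same in both reactions. The right-hand side has a new bond, C6-C5, and O7-C4 is lost. C9-O7 rises to a double bond, and so does C4-C2. C6-C9 drops to a single bond, and so does C2-C5. The changed group sits on C4 on both sides, directly on an atom whose bonds change. On the left-hand side C4 is a stereocentre bonded to O7. On the right-hand side C4 is an alkene carbon double-bonded to C2, with C5 and C6 as the two methylene carbons between C2 and C9.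

Lower means further towards the negative; at 1.0 kcal/mol or less apart, two reaction energies are too close to call; in the solvent model no structure is relaxed again: reactants and products stand as optimised in the gas phase; the four reaction energies are electronic energies, computed at B3LYP-D3(BJ)/def2-SVP; for both members the reaction energy is taken between the reactant and the product, each at its lowest located minimum, right-hand side less left-hand side.

Taken in the gas phase, the reaction energy is -36.7 kcal/mol in the cyclopropyl member's case and -33.6 kcal/mol in the trifluoromethoxy member's: a difference of 3.1 kcal/mol, and the cyclopropyl member lies lower.

In a conductor-like polarizable continuum model of toluene the reaction energy of the cyclopropyl member is -37.4 kcal/mol and that of the trifluoromethoxy member -33.8 kcal/mol; the cyclopropyl member's reaction energy is the lower of the two, by 3.6 kcal/mol.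

The difference, the trifluoromethoxy member's reaction energy less the cyclopropyl member's, is what a formal exchange would cost or give: the trifluoromethoxy member's reaction forwards together with the cyclopropyl member's backwards.

Between the gas phase and the conductor-like model of toluene the shifts in reaction energy are -0.7 kcal/mol for the cyclopropyl member, -0.2 kcal/mol for the trifluoromethoxy member; the difference was +3.1 kcal/mol and becomes +3.6 kcal/mol: a change of 0.5 kcal/mol.

From 1,515 reactions of this class 1,477 pairs were formed and counted: a pair's difference changes by a median of 0.3 kcal/mol, against 0.6 kcal/mol for a reaction energy alone, both as sizes; in eight pairs out of ten the change is 0.6 kcal/mol or less; 1,083 pairs can be ranked in the gas phase, and in the conductor-like model of toluene the ranking is unchanged in 1,015, reversed in none and lost, as too close, in 68; this pair was itself counted.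

If a further pair from the class is to be judged, estimate the difference in the conductor-like model of toluene by the one in the gas phase; eight times out of ten the two lie within 0.6 kcal/mol; the ranking is kept in 1,015 of 1,083 ranked pairs; for a single reaction energy the median shift is 0.6 kcal/mol, two times the difference's 0.3 kcal/mol or more; agreement between the two settings is counted; the accuracy of the continuum model is a separate matter.

Carried over unchanged, this pair's difference would be off by 0.5 kcal/mol, within the 0.6 kcal/mol allowed; the ranking is the same both times: the cyclopropyl member lies lower in the gas phase and in the conductor-like model of toluene.

How often such an estimate holds was counted on some computed cases of the class; for further cases it may hold less often.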